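`[H]/N=[CH:8]/[C:3](=[N:7]/N)[NH2:2]>>N=[C:8]=[C:3]([NH:7]N)[NH2:2]` is the first reaction discussed, and `O=[C:5]1C[CH:13]=[C:12](O)[CH:6]1O>>O=[C:5]1C[CH:13]1/[C:12](O)=[CH:6]/O` is the second reaction. Each is a rearrangement of one small molecule; the heteroatoms are nitrogen throughout in one and oxygen throughout in the other.

The first reaction starts from an open chain, `[H]/N=[CH:8]/[C:3](=[N:7]/N)[NH2:2]`. Its backbone is two carbon atoms, C8 and C3, joined by a bond drawn single. C8 is the carbon of an imine: it is doubly bonded to an unlabelled nitrogen that bears one hydrogen, and it carries H8 itself. C3 is doubly bonded to N7, which in turn bears a terminal amino group, a hydrazone unit; the remaining substituent on C3 is the amino group N2. What changes is the place of one hydrogen. C8-H8 breaks and N7-H8 forms; H8 leaves carbon and arrives on a nitrogen two atoms along the chain, with C3 between the two ends. In the product, `N=[C:8]=[C:3]([NH:7]N)[NH2:2]`, C8 has kept its double bond to the unlabelled nitrogen and is doubly bonded to C3 too, a cumulated unit of the ketenimine type, and C8 bears no hydrogen. N7 is drawn with single bonds alone, to C3, to the former H8 and to its amino group, and is now the inner nitrogen of a hydrazine substituent. The amino group N2 stays on C3 with both its hydrogens. Present at the end and absent at the start are the cumulated unit and the bond from N7 to H8; gone are the hydrogen on the imine carbon and the hydrazone double bond. The drawing fixes which bonds change; it does not fix the geometry through which they change, and nothing is claimed on that point.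

Each barrier is counted from the minimum at the reactant end of the path; all stand at ωB97M-V/def2-TZVP on geometries from B3LYP-D3(BJ)/def2-SVP in the gas phase. A frequency calculation at B3LYP-D3(BJ)/def2-SVP gives the zero-point and thermal terms; the temperature is 298.15 K. For the first reaction, in kcal/mol: 61.9 in electronic energy, 57.9 with zero-point energy, 58.2 as an enthalpy, 57.2 as a free energy (harmonic, 1 atm), 57.4 as a free energy (low modes after Grimme, 1 M).

The second reaction starts from a ring, `O=[C:5]1C[CH:13]=[C:12](O)[CH:6]1O`, a five-membered carbocycle. C5 is a ketone carbon; going round from it one meets an unlabelled methylene group, then C13, which bears one hydrogen and is doubly bonded to C12, then C12 with its hydroxyl group, then C6, a saturated carbon with one hydrogen and a second hydroxyl group, which is bonded back to C5. Here the migrating atom is the carbonyl carbon. C6-C5 breaks and C5-C13 forms. C12-C13 drops to a single bond, and C6-C12 rises to a double bond. The reacting atoms C5, C6, C12 and C13 form a ring of four atoms at the saddle point. In the product, `O=[C:5]1C[CH:13]1/[C:12](O)=[CH:6]/O`, C5, the methylene group and C13 make up a three-membered ring that keeps the ketone, a cyclopropanone. Outside that ring C13 bears a two-carbon chain, C12 and C6 joined by a double bond and each holding a hydroxyl group, an enediol. No hydrogen has changed its place: every carbon and oxygen atom holds the same hydrogens on both sides of the arrow. New at the end are the three-membered ring and the enediol; gone is the five-membered ring.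

From electronic energy to free energy, the second reaction's barrier in kcal/mol reads 65.9 (electronic energy), 63.6 (zero-point energy added), 63.8 (enthalpy), 63.5 (free energy, harmonic, 1 atm), 63.4 (free energy, low modes after Grimme, 1 M). From 1 atm to 1 M neither free-energy barrier moves: in each reaction one species becomes one saddle point. Apart from the standard state, the last step moves the first reaction's barrier by +0.2 and the second's by -0.1 kcal/mol: the low modes' treatment after Grimme.

Read off the drawings, the two reactions are alike in several respects. Each shifts one atom from one end of a three-atom unit to the other end, and in each the drawn double bond of that unit moves over to the side the atom has left. They are unlike in much else. The chain of the first reaction stays a chain, whereas the second reaction trades a five-membered ring for a three-membered one. The product of the first reaction holds a cumulated unit, and the product of the second reaction holds none. The atom that shifts is a hydrogen in the first reaction; in the second reaction it is a carbon that remains tied to its methylene neighbour. Concerning the atoms that take part and the count of molecules, in the first reaction a hydrogen is among the atoms whose bonds form or break, in the second reaction none is; both start from one molecule and end as one.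

One reaction moves a hydrogen and the other moves a carbonyl carbon; in the computed results adding zero-point energy moves the first reaction's barrier by -4.0 and the second reaction's by -2.3 kcal/mol: the first reaction's step is the lower by 1.7 kcal/mol. Each reactant, read off its drawing, carries six bonds to hydrogen, and the first reaction has six modes above 2,500 cm-1 in the reactant and five at the saddle point; the second has six and six; in both the first count equals the number of bonds to hydrogen atoms. C8-H8 is the bond to hydrogen that breaks and N7-H8 the one that forms; of the two zero-point steps the modes above 2,500 cm-1 give -4.5 in the first reaction and +0.5 kcal/mol in the second, 5.0 kcal/mol apart, the lower in the first reaction; all other modes together give +0.5 in the first and -2.8 kcal/mol in the second. In the calculation, as in 79 of 100 pairs of this kind, the reaction with a hydrogen among the atoms whose bonds form or break has the lower zero-point step. The modes above 2,500 cm-1 are the stretches of the bonds to hydrogen; in the first reaction the one such bond that breaks has no stretch of that kind at the saddle point: it has become the motion over the barrier, which carries no zero-point energy: so the first reaction's barrier with zero-point energy falls. For the move of H8 from C8 to N7 there are computed relatives: among the 624 reactions from one molecule, where a hydrogen goes from carbon to nitrogen, the zero-point step has a median of -3.9 and its first and last tenth at -4.9 and -3.1 kcal/mol: the first reaction's, -4.0 kcal/mol, lies between these two tenths. The ring contraction through C5, C6, C12 and C13 has relatives of its own, and the second reaction's zero-point step, -2.3 kcal/mol, lies between the first and the last tenth of the 2,894 reactions from one molecule with no hydrogen among the atoms whose bonds form or break, whose changing bonds close a ring of four: median -1.9, first and last tenth -3.3 and -0.8 kcal/mol. Setting the hydrogen shift beside the ring contraction, the calculation finds that in electronic energy the second reaction's barrier is the higher by 4.0 kcal/mol, in free energy (low modes after Grimme, 1 M) by 6.0 kcal/mol: the gap has grown by 2.0 kcal/mol.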